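`C[C:3]1=[C:2](c2ncco2)[CH2:8]O[CH2:1]1`

H8-H1 has to form, and H8-C8 and C1-H1 have to break, in this step: `C[C:3]1=[C:2](c2ncco2)[CH2:8]O[CH2:1]1>>C[c:3]1[c:2](-c2ncco2)[cH:8]o[cH:1]1.[H][H]`. The step drawn here, read from left to right, is a loss of dihydrogen from a five-membered ring (a 1,4-elimination across the ring).

A sceptic begins by checking the drawing atom by atom. The five-membered ring runs from C1 through the oxygen to C8, then on to C2 and C3, and C3 links back to C1. H1 sits on C1 and H8 on C8, so the two departing hydrogens start on the two carbons that flank the oxygen. C2 bears the second ring, the one with its own nitrogen and oxygen, and C3 bears the methyl group. On the right-hand side C1 and C8 each keep one hydrogen, and H8 and H1 stand bonded to each other as dihydrogen. The drawing settles which atoms are involved; everything beyond it has to come from the calculation, and its terms come with it. The level is B3LYP-D3(BJ)/def2-SVP in the gas phase and the energies are given in electronic energy, unless something else is named; a barrier is counted from the minimum at the reactant end of the path. The bond orders are of Wiberg's kind, in the IAO basis and the charges are IAO charges.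

Take H8 and H1: how far apart do they stand at the opening of the stretch in which the bonds change? At 2% of the stretch of the path in which the bonds change the electronic energy at B3LYP-D3(BJ)/def2-SVP in the gas phase is 22.7 kcal/mol above the minimum at the reactant end of the path, with H8-H1 at 1.66 Å (bond order 0.04), H8-C8 at 1.16 Å (0.87), C1-H1 at 1.17 Å (0.86).

How high is the pass that H8 and H1 have to cross? The calculation finds a barrier of 52.1 kcal/mol in electronic energy above the minimum at the reactant end of the path at B3LYP-D3(BJ)/def2-SVP in the gas phase. Beside it stands a barrier of 54.8 kcal/mol in electronic energy above the minimum at the reactant end of the path at ωB97M-V/def2-TZVP//B3LYP-D3(BJ)/def2-SVP in the gas phase.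

Where does the transition state lie? The transition state lies at 38% of the stretch of the path in which the bonds change. By bond order, how far have H8-H1, H8-C8 and C1-H1 moved there? The three forming and breaking bonds have made 48% of their change in bond order at the transition state, on average: by that measure (under 40% early, over 60% late) it is central; where it lies on the way, in per cent of the stretch, is another measure. Does one of C1-H1 and H8-C8 run ahead of the other at that point? C1-H1 and H8-C8 are about equally far along at the transition state. And along the whole path, do these two bonds go one after the other? Along the path C1-H1 and H8-C8 change together.

Last check on H8-H1: does it stand as a bond, and what remains of H8-C8 and C1-H1, at the close of the stretch? At 98% of the stretch of the path in which the bonds change the electronic energy at B3LYP-D3(BJ)/def2-SVP in the gas phase is 25.4 kcal/mol above the minimum at the reactant end of the path, with H8-H1 at 0.77 Å (bond order 0.93), H8-C8 at 2.11 Å (0.05), C1-H1 at 2.12 Å (0.04). At 98% of that stretch the path is not yet at its end: the energy there lies 11.7 kcal/mol above the minimum at the product end of the path. The step has a reaction energy in electronic energy between the minima at the two ends of the path at B3LYP-D3(BJ)/def2-SVP in the gas phase that comes to 13.7 kcal/mol.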